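Which bonds are made and broken in `CC(C)(C)[c:3]1[n:7][n:6][cH:2][n:9][n:5]1.C[C:10]#[CH:11]>>CC(C)(C)[C@:3]12[N:7]=[N:6][C@H:2]([N:9]=[N:5]1)[C:10](C)=[CH:11]2`, and what is the barrier of this step at two levels of theory, set among the steps of its class?

As drawn, from left to right, this step is a Diels-Alder reaction of an azine with an alkyne.

C3-C11 and C2-C10 have to be made, and no bond has to be broken outright. In the azine, a six-membered ring of C3, N7, N6, C2, N9 and N5, C3 bears a tert-butyl group and C2 bears a hydrogen. In the alkyne, propyne, C10 bears the methyl group and C11 bears a hydrogen. As drawn, C3-N5, C3-N7, N9-C2 and N6-C2 each drop to a single bond, N5-N9 and N7-N6 each rise to a double bond, and C11-C10 drops from a triple to a double bond. What is new in the product is a bicyclic skeleton: C3 and C2 are bridgeheads joined by three two-atom bridges, two of nitrogen and one of carbon. Each bridgehead now bears four single bonds, with C11 and C10 as its new neighbours.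

Counted from the separated molecules: electronic energies, gas phase, geometries from B3LYP-D3(BJ)/def2-SVP throughout. +2.8 kcal/mol: by so much this step's barrier moves from B3LYP-D3(BJ)/def2-SVP, 14.1 kcal/mol, to B3LYP-D3(BJ)/def2-TZVP, 16.9 kcal/mol. The median move among 182 steps of its class computed alike is +3.0 kcal/mol; eight of ten are found in the span from +2.5 kcal/mol to +4.0 kcal/mol: this step lies inside that span. For a next step computed alike, put the B3LYP-D3(BJ)/def2-TZVP barrier at the B3LYP-D3(BJ)/def2-SVP barrier plus the class's median, allowance 1.0 kcal/mol: among the steps counted the allowance covered eight of ten or more. The bare distance between this step's two barriers is 2.8 kcal/mol; adding the median gives 17.1 kcal/mol and leaves 0.2 kcal/mol: within the allowance. This step belongs to the 182 steps counted.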